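`C[N:8]([C:4](=O)O)[CH:7](C)[NH2:6]`

A methyl group, the carboxyl carbon C4 and the carbon C7 sit on N8 in `C[N:8]([C:4](=O)O)[CH:7](C)[NH2:6]>>C/[N:8]=[CH:7]\C.O=[C:4](O)[NH2:6]`, and C7 in turn bears a methyl group, a hydrogen and the amino nitrogen N6. The bonds that change in this step: a carbon-nitrogen bond forms, two carbon-nitrogen bonds break and a carbon-nitrogen single bond becomes a double bond; the members of its class, steps that start from one molecule, drawn from a public data set and recomputed here, share this pattern. The class takes in which changing bonds share an atom and leaves out all else in a structure; in size the members go up to 10 non-hydrogen atoms. The reactant is a single molecule, a carbamic acid with three carbons on N8 and with two nitrogens, N8 and N6, on the one carbon C7. C4 bears a carbonyl oxygen and a hydroxyl group, and N6 bears two hydrogens. C4-N6 forms between the carboxyl carbon and the amino nitrogen. N8-C4 breaks, which takes the carboxyl group off N8, and C7-N6 breaks, which takes the amino nitrogen off C7. C7-N8 rises to a double bond. At the saddle point the reacting atoms C4, N6, C7 and N8 form a ring of four atoms. The single reactant gives two molecules: an imine with its new double bond between C7 and N8, and the parent carbamic acid, in which C4 now bears N6 as its amino group. Counted from the minimum at the reactant end of the path: electronic energies, gas phase, geometries from B3LYP-D3(BJ)/def2-SVP throughout. +0.1 kcal/mol: by so much this step's barrier moves from B3LYP-D3(BJ)/def2-SVP, 66.7 kcal/mol, to ωB97M-V/def2-TZVP, 66.8 kcal/mol. Its class, 162 steps computed alike, has a median of +0.1 kcal/mol for that change, with eight of ten from -2.4 kcal/mol to +4.5 kcal/mol: this step lies inside that span. A small median move, +0.1 kcal/mol: the allowance is what to mind; what carries over to a next step computed alike is the barrier at B3LYP-D3(BJ)/def2-SVP plus the class's median, with an allowance of 4.4 kcal/mol, as an estimate of the barrier at ωB97M-V/def2-TZVP: the sum lay that near in eight of ten or more of the steps counted. Left as it stands, this step's 66.7 kcal/mol at B3LYP-D3(BJ)/def2-SVP lies 0.1 kcal/mol from its barrier at ωB97M-V/def2-TZVP; adding the median gives 66.8 kcal/mol and leaves 0.0 kcal/mol: within the allowance. This step is itself among the 162 steps counted.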